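`CC[N:4]1C[C@H:7]1C`

The bond N4-H7 has to be made and the bond C7-H7 has to be broken: how high is the barrier of this step, and what margin belongs to an estimate for a further step of its class? The step as drawn is `CC[N:4]1C[C@H:7]1C>>CC[NH+:4]1C[C-:7]1C`. A class here gathers steps in which the same bonds change; in this step a hydrogen-nitrogen bond forms and a carbon-hydrogen bond breaks; its fellow members are steps that start from one molecule, from two public data sets, recomputed here. Of a structure only the changing bonds, and which of them have an atom in common, decide on membership; 9 non-hydrogen atoms is the largest member's size.

The reactant is an aziridine, a three-membered ring of one nitrogen and two carbons. The ring nitrogen is N4; it carries an ethyl group besides its two ring bonds, and it bears no hydrogen. One ring bond of N4 runs to a methylene carbon, the other to C7. C7 is the remaining ring carbon, a stereocentre as drawn, and it bears a methyl group and H7 besides its two ring bonds. H7 passes from C7 to its ring neighbour N4, within one molecule. The product holds the new bond N4-H7: N4 now bears the former H7 and a formal positive charge. C7 now bears a formal negative charge, with the methyl group and its two ring bonds as its three bonds.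

In this class one molecule passes through the saddle point; level, geometries and harmonic frequencies: B3LYP-D3(BJ)/def2-SVP; an ideal gas, 298.15 K, 1 atm; barriers count from the minimum at the reactant end of the path. To reach a free energy of activation the electronic barrier is corrected for zero-point energy, for thermal enthalpy and, through minus the temperature times its change, for entropy. In electronic energy the barrier is 77.2 kcal/mol, in free energy 73.3 kcal/mol: this step's correction comes to -3.9 kcal/mol. By itself the entropy term is -0.4 kcal/mol: on one molecule's way to the saddle point, translation and nearly all rotation stay as they were. Over 197 counted steps of the class: a median correction of -3.7 kcal/mol, -4.4 kcal/mol to -3.0 kcal/mol for four in five; this step's correction lies inside that range. To estimate a further step of this class, take 3.7 kcal/mol off its electronic barrier and expect to be within 0.7 kcal/mol, as for at least four in five counted steps. What the median correction gives here, 73.5 kcal/mol, misses the computed 73.3 kcal/mol by 0.2 kcal/mol: inside the margin.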